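Question: which bonds change in the step `C[N:5]([SiH3:3])[C:6](CC#N)=[O:7]>>C/[N:5]=[C:6](\CC#N)[O:7][SiH3:3]`, what sits at the reacting atoms, and what does the calculation give for this step?

Si3-O7 has to form and Si3-N5 has to break. The step drawn here, read from left to right, is a 1,3-shift of a silyl group from nitrogen to oxygen.

The reactant, `C[N:5]([SiH3:3])[C:6](=[O:7])CC#N`, is an amide. Its N5 is bonded to a methyl group, to the silyl group and to C6, and Si3 carries three hydrogens. C6 is double-bonded to O7 and also carries a methylene group, which bears the cyano group. The product, `C/[N:5]=[C:6](\CC#N)[O:7][SiH3:3]`, is an isomer of the reactant and a silyl imidate. O7 now links C6 to Si3, and N5 is bonded to two atoms, the methyl carbon and C6. N5-C6 rises to a double bond, and C6-O7 drops to a single bond.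

By reaction energy is meant the difference between the reactant and the product, each at its lowest located minimum; the two levels differ in how the energy is computed, not in the structures: the geometries are those of B3LYP-D3(BJ)/def2-SVP; the energies are electronic, in the gas phase. For this step the calculation gives a reaction energy of 5.1 kcal/mol at B3LYP/def2-SVP and of 6.3 kcal/mol at B3LYP-D3(BJ)/def2-SVP: the reaction energy shifts by +1.2 kcal/mol. Within the class, over 198 counted steps, shifts run from +1.0 kcal/mol to +3.6 kcal/mol in eight cases of ten, with a median of +1.9 kcal/mol; this step is among those counted and lies inside that span. On a further step of the class, add 1.9 kcal/mol to the value at B3LYP/def2-SVP, and the result estimates that step's reaction energy at B3LYP-D3(BJ)/def2-SVP, usually to within 1.7 kcal/mol (how far that span reaches from its median); that margin is on the change of level alone. Applied to this step, the rule turns 5.1 kcal/mol into 7.0 kcal/mol (plus 1.9 kcal/mol); the value computed at B3LYP-D3(BJ)/def2-SVP is 6.3 kcal/mol; the difference, 0.7 kcal/mol, is inside the margin.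

How often such an estimate holds was counted on some computed cases of the class; for further cases it may hold less often.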